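`CO[Si](OC)(OC)[c:9]1[n:4][n:5][cH:11][n:1][n:3]1.[CH:7]#[CH:8]`

Two bonds have to be made: C9-C7 and C11-C8. No bond breaks outright in the drawing. The step as drawn runs `CO[Si](OC)(OC)[c:9]1[n:4][n:5][cH:11][n:1][n:3]1.[CH:7]#[CH:8]>>CO[Si](OC)(OC)[C@@:9]12[N:4]=[N:5][C@@H:11]([N:1]=[N:3]1)[CH:8]=[CH:7]2`.

As drawn, from left to right, this step is a Diels-Alder reaction of an azine with an alkyne.

The azine is a six-membered ring of four nitrogens and two carbons. C9 and C11 stand across that ring from each other. C9 has N3 and N4 as its ring neighbours, and C11 has N1 and N5. The trimethoxysilyl group sits on C9 on both sides of the arrow, and silicon keeps its three methoxy groups. C11 keeps its hydrogen, and C7 and C8 are the two carbons of ethyne, each keeping its own hydrogen.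

In the ring, C9-N3, C9-N4, N1-C11 and N5-C11 drop to single bonds, while N3-N1 and N4-N5 each rise to a double bond. C7-C8 drops to a double bond. In the product, C9 and C11 are linked through N3 and N1, through N4 and N5, and through C7 and C8.

The drawing leaves the energies open: the height of the barrier, the place of the transition state on the path, and the energy of the product end against the complex.

In the calculation, energies are given in electronic energy at B3LYP-D3(BJ)/def2-SVP in the gas phase and a barrier is counted from the complex of the two partners, unless something else is named. Throughout, the bond orders are of Wiberg's kind, in the IAO basis.

The pairs to look at are C9 with C7 and C11 with C8. 1% of the way along the stretch of the path in which the bonds change, the electronic energy at B3LYP-D3(BJ)/def2-SVP in the gas phase lies 6.4 kcal/mol above the complex of the two partners; C9-C7 measures 2.63 Å (bond order 0.06), C11-C8 measures 2.60 Å (0.06).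

Where does the transition state lie? The transition state is reached at 43% of the stretch of the path in which the bonds change.

By the change in bond order, how far along is that transition state? The two forming bonds have made 31% of their change in bond order at the transition state, on average: by that measure (under 40% early, over 60% late) it is early; where it lies on the way, in per cent of the stretch, is another measure.

How high is it? The climb comes out as a 16.0 kcal/mol barrier at B3LYP-D3(BJ)/def2-SVP in the gas phase, in electronic energy, above the complex of the two partners, beside an 18.9 kcal/mol barrier at ωB97M-V/def2-TZVP//B3LYP-D3(BJ)/def2-SVP in the gas phase, in electronic energy, above the complex of the two partners.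

The path has a single stage.

Look then at C9-C7 and C11-C8. 73% of the way along the stretch of the path in which the bonds change, the electronic energy at B3LYP-D3(BJ)/def2-SVP in the gas phase lies 3.6 kcal/mol below the complex of the two partners; C9-C7 measures 1.92 Å (bond order 0.71), C11-C8 measures 1.75 Å (0.81).

From the point at 73% of that stretch the energy has 32.5 kcal/mol yet to fall to the minimum at the product end of the path. The calculation gives a -36.1 kcal/mol reaction energy at B3LYP-D3(BJ)/def2-SVP in the gas phase, in electronic energy, between the minima at the two ends of the path.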